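Look first at what sits on the reacting atoms in `COC[N:9]=[N+:4]=[N-:3].CS(=O)(=O)[C:8](C)=[CH2:6]>>COC[N:9]1[N:4]=[N:3][C@@:8](C)(S(C)(=O)=O)[CH2:6]1`. On the alkene, C8 carries a methyl group and a methylsulfonyl group, and C6 is a bare methylene end. On the azide, N9 carries the group that varies, and the terminal N3 carries nothing. The same alkene, `C=C(C)S(C)(=O)=O`, serves in all four members.

Two bonds form in every member, N9-C6 and N3-C8, and the reacting atoms make a ring of five atoms at the transition state. As drawn, C6-C8 drops to a single bond, and N9-N4 drops to a single bond. The product, here `COC[N:9]1[CH2:6][C@:8](C)(S(C)(=O)=O)[N:3]=[N:4]1`, is a ring of five atoms in which N9 holds on to its group and C8 keeps both of its groups.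

The only change from member to member is the group on N9, so the variation sits directly on an atom that takes a new bond. In `COC[N:9]=[N+:4]=[N-:3]` that group is methoxymethyl, with an oxygen one carbon away from N9. In `C=C[N:9]=[N+:4]=[N-:3]` it is vinyl, with a carbon-carbon double bond joined straight to N9. In `CN=[N+]=[N-]` and `CCN=[N+]=[N-]` it is methyl and ethyl, a pair of groups with only carbon and hydrogen and no double bond.

The forecaster assumed that the sulfonyl group would make the alkene electron-poor. It reasoned that the barrier would depend on how high the azide's filled orbital lay and on how easily the azide bent. The forecaster thought that the vinyl group would conjugate with the azide, raise that orbital and make bending cheaper, and it expected that the vinyl member would have the lowest barrier. Ethyl should be a slightly better donor than methyl, with no penalty from its extra carbon, and the ethyl member should therefore come a little below the methyl member. The forecaster argued that the oxygen of the methoxymethyl group would drain density from the azide, and it expected that this member would have the highest barrier of the four.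

For the numbers that come next, unless something else is named, barriers are counted from the separated molecules and given in electronic energy, in the gas phase, at ωB97M-V/def2-TZVP//B3LYP-D3(BJ)/def2-SVP. On the ordering of the four, the blind forecast that the barriers would rise in the order the vinyl member, the ethyl member, the methyl member and the methoxymethyl member does not hold: in rising order of the barrier in electronic energy above the separated molecules at ωB97M-V/def2-TZVP//B3LYP-D3(BJ)/def2-SVP in the gas phase: the ethyl member, 15.4 kcal/mol, and the methoxymethyl member, 16.2 kcal/mol, and the methyl member, 16.2 kcal/mol, about the same; the vinyl member, 19.0 kcal/mol. The calculation gives a range of 3.6 kcal/mol between the lowest and the highest value of the barrier in electronic energy above the separated molecules at ωB97M-V/def2-TZVP//B3LYP-D3(BJ)/def2-SVP in the gas phase in the series.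

Now the reaction energies, one at a time. Ring closure comes to a reaction energy of -34.1 kcal/mol in electronic energy between the separate, relaxed molecules of the two sides at ωB97M-V/def2-TZVP//B3LYP-D3(BJ)/def2-SVP in the gas phase for the methoxymethyl member. Beside it stands a reaction energy of -34.7 kcal/mol in electronic energy between the separate, relaxed molecules of the two sides at ωB97M-V/def2-TZVP//B3LYP-D3(BJ)/def2-SVP in the gas phase for the vinyl member. The computed energies also include a reaction energy of -33.2 kcal/mol in electronic energy between the separate, relaxed molecules of the two sides at ωB97M-V/def2-TZVP//B3LYP-D3(BJ)/def2-SVP in the gas phase for the methyl member. The fourth value is a reaction energy of -33.3 kcal/mol in electronic energy between the separate, relaxed molecules of the two sides at ωB97M-V/def2-TZVP//B3LYP-D3(BJ)/def2-SVP in the gas phase for the ethyl member.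

What do the transition states themselves look like? For what they show, the charges are IAO charges and the bond orders are of Wiberg's kind, in the IAO basis, at B3LYP-D3(BJ)/def2-SVP. The optimised structures have N9-C6 measuring 2.10 Å at the transition state of the methoxymethyl member and N9-C6 measuring 2.13 Å at the transition state of the vinyl member. The other two members have N9-C6 measuring 2.09 Å at the transition state of the methyl member and N9-C6 measuring 2.08 Å at the transition state of the ethyl member.

How far have the two new bonds come in each member? N9-C6 has covered 37% of the way to its product bond order at the transition state of the methoxymethyl member, and N3-C8 has covered 31% of the way to its product bond order. N9-C6 has covered 34% of the way to its product bond order at the transition state of the vinyl member, and N3-C8 has covered 31% of the way to its product bond order. At the transition state of the vinyl member, N9-C6 and N3-C8 are about equally far along. N9-C6 has covered 37% of the way to its product bond order at the transition state of the methyl member, and N3-C8 has covered 30% of the way to its product bond order. N9-C6 has covered 37% of the way to its product bond order at the transition state of the ethyl member, and N3-C8 has covered 30% of the way to its product bond order. The transition state is early in all four members.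

Then the charges, starting at the terminal atom of the azide. The calculation has N3 with a charge of -0.18 e at the transition state of the methoxymethyl member and N3 with a charge of -0.17 e at the transition state of the vinyl member. The two remaining members show N3 with a charge of -0.18 e at the transition state of the methyl member and N3 with a charge of -0.19 e at the transition state of the ethyl member.

What charge does N9 carry with each group on it? In rising order of the charge on N9 at the transition state: the methoxymethyl member, -0.20 e; the ethyl member, -0.17 e, and the methyl member, -0.17 e, and the vinyl member, -0.15 e, about the same.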